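Notes to self on the ring closure `C[C:9]#[N+:6][N-:7]c1ccccc1.C[C:8]#[C:3]C(F)(F)F>>C[c:9]1[n:6][n:7](-c2ccccc2)[c:8](C)[c:3]1C(F)(F)F`. Start with what the drawings show.

The first partner, `C[C:9]#[N+:6][N-:7]c1ccccc1`, is a chain of three reacting atoms: C9, N6, N7. C9 carries a methyl group and is drawn with a triple bond to N6, which has the formal positive charge. N7 has the formal negative charge and carries the phenyl ring. The second partner, `C[C:8]#[C:3]C(F)(F)F`, is an alkyne. C8 carries a methyl group, C3 carries the trifluoromethyl group, and the two carbons are drawn with a triple bond.

The product `C[c:9]1[n:6][n:7](-c2ccccc2)[c:8](C)[c:3]1C(F)(F)F` is a five-membered ring. Going round it: C9, N6, N7, C8, C3. To get there, C9-C3 forms and N7-C8 forms. So the carbon with the trifluoromethyl group ends up joined to the methyl-bearing carbon of the three-atom chain, and the methyl-bearing alkyne carbon ends up on the nitrogen with the phenyl ring. C9-N6 and C3-C8 stay in the ring as ring bonds, drawn as triple bonds only on the reactant side.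

Open questions for the walk along the path. Where in the stretch of bond change does the transition state lie? How far have the two new bonds come there, and is one of them further than the other? Is there one stage of bond change or several? How high is the barrier?

Conventions, once, so I do not have to look them up again: bond orders are Wiberg bond orders in the IAO basis; and unless something else is named, an energy here is an electronic energy at B3LYP-D3(BJ)/def2-SVP in the gas phase, and a barrier is counted from the complex of the two partners.

The thing to look at at the top of the profile is the pair of gaps between the partners, C9 to C3 and N7 to C8, and what bond order each has picked up. In the calculation, at 20% of the stretch of the path in which the bonds change the electronic energy at B3LYP-D3(BJ)/def2-SVP in the gas phase is 9.8 kcal/mol above the complex of the two partners, with C9-C3 at 2.32 Å (bond order 0.21), N7-C8 at 2.52 Å (0.16). As for position, judged by how far the bond changes have come, the transition state is early. On the question of the two new bonds against each other, at the transition state, C9-C3 and N7-C8 are about equally far along.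

For the height of the climb, the path's own value is a 9.8 kcal/mol barrier in electronic energy above the complex of the two partners at B3LYP-D3(BJ)/def2-SVP in the gas phase. A single point on the same geometry comes out as a 10.7 kcal/mol barrier in electronic energy above the complex of the two partners at ωB97M-V/def2-TZVP//B3LYP-D3(BJ)/def2-SVP in the gas phase.

Past the top, the question is where each new bond gets to the midpoint of its change. The computed bond orders say that C9-C3 reaches half of its change at 44% of the stretch of the path in which the bonds change, and that N7-C8 reaches half of its change at 58% of that stretch. On the number of stages, along the path the bonds change in one stage.

What remains is the product end. Look at the same two distances again, now as ring bonds, and at the energy relative to the starting complex: at 99% of the stretch of the path in which the bonds change the electronic energy at B3LYP-D3(BJ)/def2-SVP in the gas phase is 75.3 kcal/mol below the complex of the two partners, with C9-C3 at 1.46 Å (bond order 1.20), N7-C8 at 1.42 Å (1.18).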